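Which bonds have to be made and broken in `CN(C)C(=O)[C@@H:9](C)[CH2:3][O:6][CH:4]=[O:7]>>CN(C)C(=O)[C:9](C)=[CH2:3].[O:6]=[CH:4][OH:7]`?

As drawn, from left to right, this step is an ester pyrolysis (syn elimination of an acid from a carboxylic or carbonic ester).

Start with the drawn changes: H9-O7 is the new bond, while H9-C9 and C3-O6 break. H9 passes from C9 to O7, and O6 leaves C3. The reactant `C[C@@H:9]([CH2:3][O:6][CH:4]=[O:7])C(=O)N(C)C` is a formate ester: O6 links the methylene carbon C3 to the formyl carbon C4, which carries one hydrogen and a double bond to O7. C3 is joined to C9, and C9 bears H9, a methyl group and the carbonyl carbon of the dimethylamide group, with its configuration drawn as a defined stereocentre. C9 stands next to the amide carbonyl, so the hydrogen that leaves sits on that neighbouring carbon, and the oxygen that leaves sits one carbon further out, on C3.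

Two molecules stand on the product side. The first, `[CH2:3]=[C:9](C)C(=O)N(C)C`, is the dimethylamide of methacrylic acid: C9-C3 rises to a double bond, C3 is a methylene end, and the new carbon-carbon double bond is joined directly to the amide carbonyl carbon. The second, `[O:6]=[CH:4][OH:7]`, is formic acid: O6-C4 rises to a double bond, C4-O7 drops to a single bond, and O7 carries the former H9. At the transition state, C9, C3, O6, C4, O7 and H9 form a ring of six atoms.

The two levels differ in how the energy is computed, not in the structures: the geometries are those of B3LYP-D3(BJ)/def2-SVP; reaction energies are differences between the separate, relaxed molecules of the two sides; electronic energies in the gas phase are used throughout. For this step the calculation gives a reaction energy of 20.6 kcal/mol at B3LYP-D3(BJ)/def2-SVP and of 18.0 kcal/mol at ωB97M-V/def2-TZVP; that is a shift of -2.6 kcal/mol. Over 220 counted steps of this class, the median shift is -2.0 kcal/mol, with eight of ten between -3.3 kcal/mol and -0.9 kcal/mol; this step is among those counted and lies inside that span. For a further step in this class, its reaction energy at B3LYP-D3(BJ)/def2-SVP less 2.0 kcal/mol stands for the one at ωB97M-V/def2-TZVP, usually to within 1.3 kcal/mol, as far as that span reaches from the median; it is the shift's spread that the margin measures: how near either level comes to the true value is another matter. This step by the rule: 20.6 kcal/mol less 2.0 kcal/mol comes to 18.6 kcal/mol, against 18.0 kcal/mol at ωB97M-V/def2-TZVP, a gap of 0.6 kcal/mol, inside the margin.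

How often such an estimate holds was counted on some computed cases of the class; for further cases it may hold less often.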